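A methyl group and a trifluoroacetyl group are the two substituents of the six-membered ring in `C[C@H:7]1[N:3]=[N:2][CH2:5][CH:9]=[C:4]1C(=O)C(F)(F)F`. The methyl group sits on C7, which is bonded to N3, and the trifluoroacetyl group sits on the next ring atom, C4. N3 is doubly bonded to N2, and N2 is bonded to C5, a bare methylene. C5 is bonded to C9, which is doubly bonded to C4 and so closes the ring. C7 is the one stereocentre as drawn.

As drawn, the step is `C[C@H:7]1[N:3]=[N:2][CH2:5][CH:9]=[C:4]1C(=O)C(F)(F)F>>C/[CH:7]=[C:4](/C(=O)C(F)(F)F)[CH:9]=[CH2:5].[N:3]#[N:2]`.

As drawn, from left to right, this step is a retro-Diels-Alder loss of dinitrogen from a 3,6-dihydropyridazine to a diene.

Reading the two sides against each other, C7-N3 and C5-N2 break, and N2-N3 rises to a triple bond as the two nitrogens leave as dinitrogen. C7-C4 and C9-C5 rise to double bonds, and C4-C9 drops to a single bond. The diene that results keeps the trifluoroacetyl group on C4 and the methyl group on C7, and C5 ends as a terminal methylene.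

Four questions would arise from these structures alone. The forecaster reasoned that the two carbon-nitrogen bonds would break in the same event, with the electrons moving around the ring in a single cyclic shift. The forecaster concluded that the path would run in one stage through one transition state. The forecaster argued that the stability of the nitrogen triple bond should make the step strongly downhill. It reasoned that the weak nitrogen-nitrogen double bond of the ring should keep the barrier within reach of gentle heating.

The two breaking bonds were not expected to behave alike. The forecaster thought that the methyl group on C7 and conjugation through C4 into the carbonyl should support C7 as C7-N3 stretched, but it was mistaken about the conjugation: a charge or radical at C7 cannot spread into a carbonyl on C4, the middle carbon of the allyl unit. On the forecaster's premise, C5 should offer less support as a bare methylene. The forecaster concluded that C7-N3 would lengthen first and be the further broken bond at the transition state. The forecaster reasoned that a strongly downhill step should have no late transition state, and that two stretching bonds should keep it from being very early. It concluded that the transition state would be central.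

Following the path calls for a convention: energies are given in electronic energy at B3LYP-D3(BJ)/def2-SVP in the gas phase, unless something else is named, and a barrier is counted from the minimum at the reactant end of the path. The bond orders are of Wiberg's kind, in the IAO basis.

The first place to ask about is the top of the climb. Where does the transition state lie? The transition state comes at 33% of the stretch of the path in which the bonds change. The two carbon-nitrogen bonds there are what to look at, with the energy beside them: 33% into the stretch of the path in which the bonds change, the electronic energy at B3LYP-D3(BJ)/def2-SVP in the gas phase stands at 10.6 kcal/mol above the minimum at the reactant end of the path; C7-N3 is 1.69 Å long (bond order 0.67), C5-N2 is 2.02 Å long (0.46). The forecast that C7-N3 would be the further broken bond at the transition state does not hold. How high is the climb? The calculation gives a 10.6 kcal/mol barrier in electronic energy above the minimum at the reactant end of the path at B3LYP-D3(BJ)/def2-SVP in the gas phase. Beside that figure stands a 15.1 kcal/mol barrier in electronic energy above the minimum at the reactant end of the path at ωB97M-V/def2-TZVP//B3LYP-D3(BJ)/def2-SVP in the gas phase. The blind forecast of 28.0 kcal/mol for the barrier in electronic energy above the minimum at the reactant end of the path at B3LYP-D3(BJ)/def2-SVP in the gas phase lies 17.4 kcal/mol over the calculated value.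

The place of the saddle point on the path comes next. The blind forecast that the transition state would be central holds: judged by how far the bond changes have come, the transition state is central.

Do the two bonds change together or one after the other? At the saddle point itself, at the transition state, C7-N3 is less advanced than C5-N2. Taken bond by bond over the stretch, C5-N2 is half changed at 32% of the stretch of the path in which the bonds change, and C7-N3 is half changed at 46% of that stretch. Regarding the sequence, the blind forecast that C7-N3 would change before C5-N2 along the path has the numbers leaning against it: they put C5-N2 ahead, though not by enough on every measure for a firm call. In how many stages does the path run? The forecast that the path would run in one stage holds: the path runs in one stage.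

The next place to look is beyond the saddle point, at the same two carbon-nitrogen bonds. 98% into the stretch of the path in which the bonds change, the electronic energy at B3LYP-D3(BJ)/def2-SVP in the gas phase stands at 15.2 kcal/mol below the minimum at the reactant end of the path; C7-N3 is 2.45 Å long (bond order 0.06), C5-N2 is 2.57 Å long (0.05). At 98% of that stretch the path is not yet at its end: the energy there lies 15.2 kcal/mol above the minimum at the product end of the path. The step has a reaction energy in electronic energy between the minima at the two ends of the path at B3LYP-D3(BJ)/def2-SVP in the gas phase that comes to -30.4 kcal/mol.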